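The structure to be examined is `[F:2][CH2:7][C:4]([N:3]([c:6]1[cH:1]cccc1Cc1ccccc1)[CH2:5]c1cc(OC)ccc1OC)=[O:8]`. Begin at the terminal methoxy group, which sits on a benzene ring carrying a second methoxy group and the methylene carbon C5. C5 is bonded to N3. N3 also holds C6, a carbon of another benzene ring, and the ring carbon beside C6 bears a benzyl group. The third bond from N3 goes to C4, the carbonyl carbon, which carries O8 and C7, and C7 carries F2. The moving part is the bond C4-N3, which joins the nitrogen to the carbonyl group. The step is a rotation around the bond from carbon to nitrogen in an N-aryl amide. C5 and C6 trade places: C5 is on the side of O8 in the form it leaves, C6 in the form it reaches. Structures and energies are those of a neural network potential, OrbMol v2.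

A forecaster was given the kind of step, the drawing and a short note on the start, and no number. It reasoned that the turn had to break the overlap of the nitrogen lone pair with the carbonyl, and that the fully substituted, crowded nitrogen made this easier, as did the relief of crowding on twisting. It allowed the aryl ring only a small competition for the lone pair, since the ortho benzyl group held that ring nearly perpendicular to the amide plane. It counted the electron-withdrawing fluoromethyl group as a slight push the other way, because a hungrier carbonyl carbon held the lone pair harder, and it noted that the gas phase offered nothing to support the polar planar form. It took the start, with C6 away from O8, as the usual form of tertiary anilides, which spared the oxygen lone pairs the ring's pi cloud. It judged the end less stable, with the penalty partly offset by weak contacts of the ring hydrogen and fluorine. At the transition state it pictured a pyramidal nitrogen and an axis stretched toward a single bond.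

How much does this turn cost, and what happens along the way? The scale is gas-phase electronic energy, from the starting form, save where noted. The computation shows a climb of 19.1 kcal/mol in electronic energy to the saddle point. The barrier comes from one starting conformer. The guess for the barrier in electronic energy, 16.0 kcal/mol, proved 3.1 kcal/mol too low. The thermal treatment gives 18.8 kcal/mol as the free energy of activation at 298 K and one atmosphere (low modes after Grimme). Next come the end points. The end lies 2.4 kcal/mol above the start in electronic energy. On the end minus the start in electronic energy the forecaster gave 1.5 kcal/mol, which is 0.9 kcal/mol too low. The free energy of the step at 298 K comes to 2.6 kcal/mol. The energy account also includes a return barrier of 16.7 kcal/mol in electronic energy. OrbMol v2 imitates ωB97M-V/def2-TZVPD.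

A full answer then reads the geometry along the path, starting at the axis. C4-N3 goes from 1.36 Å in the form it leaves to 1.43 Å at the saddle and to 1.36 Å in the form it reaches. For the axis at the transition state the forecast was 1.45 Å, 0.02 Å too long. The total of the bond angles around N3 moves from 356° through about 345° in the transition structure to 360°. C4-O8 measures 1.20 Å at the transition state, against 1.22 Å in the form it leaves and 1.22 Å in the form it reaches. The torsion angle O8-C4-N3-C5 reads 69° at the saddle point, against about -5° in the form it leaves and about 175° in the form it reaches. At the saddle point the torsion angle O8-C4-N3-C6 comes to -68°; it is about -160° in the form it leaves and about 0° in the form it reaches. At the saddle point C5 and C6 straddle the carbonyl plane and lean toward O8. Only one of the two ways over the top was computed. Motions away from the axis complete the answer. C4-C7 turns as well on the way. The dihedral angle N3-C4-C7-F2 reads 30° at the transition state, against about 45° in the form it leaves and about -60° in the form it reaches. In the form it leaves the tilt about N3-C6, counted from flat, is about 85°, at the transition state about 80°, in the form it reaches about 80°.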